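Look at the reactant `Fc1c(F)c(F)c(/[C:4]([CH3:3])=[N:7]\[OH2+:5])c(F)c1F` and see what sits around the reacting atoms. C4 carries the methyl carbon C3 and a ring with five fluorines, and it is doubly bonded to N7. N7 carries O5, an oxygen with two hydrogens and the formal positive charge. In the products, `Fc1c(F)c(F)c([C:4]#[N+:7][CH3:3])c(F)c1F` and `[OH2:5]`, which bonds have changed? C3-C4 breaks, C3-N7 forms, and N7-O5 breaks, so the methyl group moves from carbon to nitrogen and water leaves.

How high would you set the climb from the structures alone? A forecaster reasoned that a methyl group should carry charge poorly while it bridges C4 and N7. It also reasoned that the fluorinated ring would give scant help to the positive charge growing at C4. From both points it expected a barrier toward the top of what cation rearrangements of this kind ask for. For the reaction energy, the forecaster thought that freeing water would cost the attraction between ion and dipole, and that the ring should destabilise the new cation. It therefore expected the separated products to lie somewhat above the reactant.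

Now to the energies, and you need the convention before anything else: what follows is electronic energy at ωB97M-V/def2-TZVP on geometries from B3LYP-D3(BJ)/def2-SVP in the gas phase wherever nothing else is named, with each barrier counted from the reactant at its lowest located minimum. For the methyl shift the calculation finds a barrier in electronic energy above the reactant at its lowest located minimum at ωB97M-V/def2-TZVP//B3LYP-D3(BJ)/def2-SVP in the gas phase that comes to 10.5 kcal/mol. On the height of the climb: the blind forecast of 27.0 kcal/mol for the barrier in electronic energy above the reactant at its lowest located minimum at ωB97M-V/def2-TZVP//B3LYP-D3(BJ)/def2-SVP in the gas phase came out 16.5 kcal/mol too high. The blind forecast of 6.0 kcal/mol for the reaction energy in electronic energy between the separate, relaxed molecules of the two sides at ωB97M-V/def2-TZVP//B3LYP-D3(BJ)/def2-SVP in the gas phase came out 36.9 kcal/mol too high.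

Is there another place to count from? Follow the path back from the saddle point and you get a barrier in electronic energy above the minimum at the reactant end of the path at ωB97M-V/def2-TZVP//B3LYP-D3(BJ)/def2-SVP in the gas phase that comes to 10.5 kcal/mol.

What do other levels make of the same geometries? Set side by side, the barrier in electronic energy above the reactant at its lowest located minimum in the gas phase, always with the saddle point and the minima on both sides as optimised at B3LYP-D3(BJ)/def2-SVP, comes to 16.8 kcal/mol at B3LYP-D3(BJ)/def2-SVP, 15.7 kcal/mol at B3LYP-D3(BJ)/6-31G(d), 10.0 kcal/mol at B3LYP-D3(BJ)/def2-TZVP, 17.7 kcal/mol at ωB97X-D/def2-SVP and 10.5 kcal/mol at ωB97M-V/def2-TZVP. Against the geometry's own level, going from B3LYP-D3(BJ)/def2-SVP to B3LYP-D3(BJ)/def2-TZVP//B3LYP-D3(BJ)/def2-SVP, in electronic energy in the gas phase, lowers the barrier, counted from the reactant at its lowest located minimum, by 6.8 kcal/mol. Keeping that basis and changing the functional, going from B3LYP-D3(BJ)/def2-SVP to ωB97X-D/def2-SVP//B3LYP-D3(BJ)/def2-SVP, in electronic energy in the gas phase, moves the barrier, counted from the reactant at its lowest located minimum, by 0.9 kcal/mol, which counts as about the same.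

Finally, surround the cation with a continuum. For acetonitrile, going from the gas phase to a conductor-like polarizable continuum model of acetonitrile at B3LYP-D3(BJ)/def2-SVP, in electronic energy, raises the barrier, counted from the reactant at its lowest located minimum, by 5.4 kcal/mol, while going from the gas phase to the SMD (solvation model based on density) continuum model of acetonitrile at B3LYP-D3(BJ)/def2-SVP, in electronic energy, raises the barrier, counted from the reactant at its lowest located minimum, by 1.2 kcal/mol. For toluene, going from the gas phase to a conductor-like polarizable continuum model of toluene at B3LYP-D3(BJ)/def2-SVP, in electronic energy, raises the barrier, counted from the reactant at its lowest located minimum, by 3.0 kcal/mol, and going from the gas phase to the SMD (solvation model based on density) continuum model of toluene at B3LYP-D3(BJ)/def2-SVP, in electronic energy, moves the barrier, counted from the reactant at its lowest located minimum, by 0.4 kcal/mol, which counts as about the same.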